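`CC(C)C[C@H]1C[C@@:4]2(C)[N:7]=[N:8][C@@H:5]1[N:6]=[N:2]2`

A: Read the drawing before anything else. C4 carries a methyl group and a ring methylene. C5 carries one hydrogen and is joined to the ring carbon bearing the isobutyl group. Two azo bridges span C4 and C5, one through N2 and N6, the other through N7 and N8.

B: And the change as drawn?

A: The step runs `CC(C)C[C@H]1C[C@@:4]2(C)[N:7]=[N:8][C@@H:5]1[N:6]=[N:2]2>>CC(C)C[C@H]1C[C:4](C)=[N:7][N:8]=[CH:5]1.[N:6]#[N:2]`. As drawn, from left to right, this step is a retro-Diels-Alder loss of dinitrogen from the bicyclic adduct of an azine and an alkene.

B: Which bonds go?

A: C4-N2 and N6-C5 break, and N2 and N6 leave as dinitrogen. C4-N7 rises to a double bond, C5-N8 rises to a double bond, N2-N6 rises to a triple bond, and N8-N7 drops to a single bond. The ring left behind has six atoms.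

B: What would one expect for the climb from the structures alone?

A: The forecaster reasoned that six electrons move in a cycle in a thermally allowed step. It reasoned that both breaking bonds are weak single bonds to nitrogen. The forecaster expected the two bonds to break synchronously, with the second azo bridge positioned to accept the electrons. The barrier should sit below that of simple azo extrusions lacking this relay.

B: And the energy released?

A: The forecaster reasoned that dinitrogen is an exceptionally stable departing molecule. It expected the two conjugated carbon-nitrogen double bonds of the remaining ring to add to that drive. The reaction should be strongly downhill.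

B: How high is the saddle point, then?

A: The level is ωB97M-V/def2-TZVP//B3LYP-D3(BJ)/def2-SVP in the gas phase and the energies are given in electronic energy, unless something else is named; a barrier is counted from the reactant at its lowest located minimum. The calculation finds a barrier of 12.9 kcal/mol in electronic energy above the reactant at its lowest located minimum at ωB97M-V/def2-TZVP//B3LYP-D3(BJ)/def2-SVP in the gas phase. The blind forecast of 22.0 kcal/mol for the barrier in electronic energy above the reactant at its lowest located minimum at ωB97M-V/def2-TZVP//B3LYP-D3(BJ)/def2-SVP in the gas phase came out 9.1 kcal/mol too high.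

B: What do other levels give on the same structures?

A: On the geometries optimised at B3LYP-D3(BJ)/def2-SVP, the saddle point's and those of the minima on both sides, the barrier in electronic energy above the reactant at its lowest located minimum in the gas phase comes to 10.0 kcal/mol at B3LYP-D3(BJ)/def2-SVP, 8.6 kcal/mol at B3LYP-D3(BJ)/def2-TZVP, 11.9 kcal/mol at M06-2X/6-311+G(d,p), 12.6 kcal/mol at PBE0-D3(BJ)/def2-TZVP and 12.9 kcal/mol at ωB97M-V/def2-TZVP.

B: Take the shifts one at a time, starting from the level of the geometries.

A: Set against B3LYP-D3(BJ)/def2-SVP, B3LYP-D3(BJ)/def2-TZVP//B3LYP-D3(BJ)/def2-SVP lowers the barrier, counted from the reactant at its lowest located minimum, by 1.4 kcal/mol, both in electronic energy in the gas phase.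

B: The next one?

A: Set against B3LYP-D3(BJ)/def2-SVP, M06-2X/6-311+G(d,p)//B3LYP-D3(BJ)/def2-SVP raises the barrier, counted from the reactant at its lowest located minimum, by 1.9 kcal/mol, both in electronic energy in the gas phase.

B: And the third?

A: Set against B3LYP-D3(BJ)/def2-SVP, PBE0-D3(BJ)/def2-TZVP//B3LYP-D3(BJ)/def2-SVP raises the barrier, counted from the reactant at its lowest located minimum, by 2.6 kcal/mol, both in electronic energy in the gas phase.

B: Where does the step lead?

A: The path shows a reaction energy in electronic energy between the minima at the two ends of the path at ωB97M-V/def2-TZVP//B3LYP-D3(BJ)/def2-SVP in the gas phase that comes to -36.8 kcal/mol. The same path has a reaction energy in electronic energy between the minima at the two ends of the path at B3LYP-D3(BJ)/def2-SVP in the gas phase that comes to -34.6 kcal/mol. The fragments show a reaction energy in electronic energy between the separate, relaxed molecules of the two sides at ωB97M-V/def2-TZVP//B3LYP-D3(BJ)/def2-SVP in the gas phase that comes to -35.4 kcal/mol. The blind forecast of -50.0 kcal/mol for the reaction energy in electronic energy between the separate, relaxed molecules of the two sides at ωB97M-V/def2-TZVP//B3LYP-D3(BJ)/def2-SVP in the gas phase came out 14.6 kcal/mol too low.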